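`C[n:5]1[n:6][c:1](-c2ccco2)[o:8][c:9]1=O`

Which bonds must break and which must gain order among C1, O8, C9, N5 and N6 in `C[n:5]1[n:6][c:1](-c2ccco2)[o:8][c:9]1=O>>C[N-:5][N+:6]#[C:1]c1ccco1.O=[C:9]=[O:8]`, and what barrier does this step carry?

The step drawn here, read from left to right, is a loss of carbon dioxide from a 1,3,4-oxadiazol-2(3H)-one to a nitrile imine.

Two bonds break, C1-O8 and N5-C9, and both belong to the five-membered ring of the reactant. That ring runs N5, N6, C1, O8, C9 and back to N5. C1 has three neighbours: N6, O8 and a carbon of the furan ring, the furan carbon next to the furan oxygen. None of the bonds inside the furan ring changes. C9 also has three neighbours: N5, O8 and the carbonyl oxygen outside the ring. N5 carries the methyl group and is bonded to N6 and C9. N6 has two neighbours, N5 and C1, and carries no substituent. O8 has two neighbours, C1 and C9.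

C1-O8 joins the furan-bearing carbon to the ring oxygen, and N5-C9 joins the methyl-bearing nitrogen to the carbonyl carbon. Cutting both opens the ring and separates a unit of three atoms, O8, C9 and the carbonyl oxygen, from the remaining chain. No bond forms between atoms that were apart in the reactant. The drawn changes in order lie within pairs that are already bonded: C1-N6 rises to a triple bond and C9-O8 rises to a double bond.

The new chain `C[N-:5][N+:6]#[C:1]c1ccco1` has N5 bearing the methyl group and a formal negative charge, N6 a formal positive charge, and C1 the furan ring. The second product, `O=[C:9]=[O:8]`, has C9 doubly bonded to each of its two oxygens.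

Counted from the reactant at its lowest located minimum; in this class one molecule passes through the saddle point; all at B3LYP-D3(BJ)/def2-SVP in the gas phase, the geometries and harmonic frequencies too.

Vibrations keep half a quantum each even at absolute zero: the zero-point energy; its change on the way to the saddle point goes into the barrier.

This reaction's barrier: 51.6 kcal/mol in electronic energy, 48.5 kcal/mol with zero-point energy; the correction is -3.1 kcal/mol.

Over 83 counted reactions of the class: a median of -3.3 kcal/mol, -3.6 kcal/mol to -3.0 kcal/mol for four in five.

For a further reaction of the class: its electronic barrier less 3.3 kcal/mol, margin 0.3 kcal/mol: enough in at least four of five counted reactions.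

Here: 51.6 kcal/mol less 3.3 kcal/mol leaves 48.3 kcal/mol, against 48.5 kcal/mol computed: 0.2 kcal/mol apart, inside the margin.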